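`S(C)c1cc(cc(n1)SC)C(=O)c1cc2c(n(cc2[CH:4]=[O:3])C)cc1.C1CCN2[C:2]N(N=C12)c1ccccc1.CO`

On the drawing, the aldehyde carbon C4 carries O3 and one hydrogen and sits on a ring carbon of an N-methylindole. A ketone on the other ring of that indole links it to a pyridine with two methylthio groups. The phenyltriazolylidene is a five-membered ring fused to a second five-membered ring, with a phenyl group on one nitrogen. Its carbene carbon C2 lies between that nitrogen and the fusion nitrogen. The whole reaction as drawn is `S(C)c1cc(cc(n1)SC)C(=O)c1cc2c(n(cc2[CH:4]=[O:3])C)cc1.C1CCN2[C:2]N(N=C12)c1ccccc1.CO>>S(C)c1nc(SC)cc(C(=O)c2cc3c(n(C)cc3[C@@H:4]([O-:3])[c:2]3[n+](nc4CCCn43)-c3ccccc3)cc2)c1.CO`.

What happens here is an addition of an N-heterocyclic carbene to an aldehyde, with methanol beside the oxygen.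

One bond forms, C4-C2. C4-O3 turns into a single bond. The product carries a negative charge on O3 and a positive charge on the phenyl-bearing nitrogen. The methanol stands unchanged on both sides.

From the structures one would expect the aldehyde to be a poor electrophile. The forecaster reasoned that the indole nitrogen fed electron density into the carbonyl, and that this conjugation would be lost as C4 bent out of plane. The forecaster judged the carbene fairly nucleophilic, with C2 accessible. In the gas phase, charge separation should be costly. Methanol at O3 should offset part of that cost. The forecaster argued that methanol would also hold the reactants together, and that this would add to the barrier. It expected a barrier somewhat above that of a simple aromatic aldehyde because of the donating indole. The forecaster reasoned that a charge-separating transition state would lie toward the product side and would need substantial orbital overlap. It expected a fairly short forming bond for a carbon-carbon addition.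

Now the saddle point itself. The computed structure has C4-C2 at 1.98 Å at the saddle, and the product has C4-C2 at 1.53 Å at the path's end. The blind forecast of 2.02 Å for C4-C2 at the saddle point lay 0.04 Å too long.

GFN2-xTB gave the Wiberg bond orders. The transition state carries C4-C2 with a bond order of 0.43 in the transition state and C4-O3 with a bond order of 1.49.

How high is the climb? Barriers count from the path's first minimum, in gas-phase electronic energy; in that minimum the molecules form one complex. OrbMol v2 (a neural network potential) gave both geometries and energies. The potential approximates ωB97M-V in def2-TZVPD. The electronic energies were corrected by a small network taught on related steps at the potential's target DFT level. For this step the computation gives a barrier of 13.6 kcal/mol. The blind forecast of 12.0 kcal/mol for the barrier proved 1.6 kcal/mol too low. The barrier starts from a single arrangement and conformer of the partners, and a lower one may exist.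

And the product side? Here the calculation shows a reaction energy of 6.3 kcal/mol, from the first minimum to the last, with the products together as one complex. The drawing leaves out a hydrogen bond from a hydroxyl hydrogen of the methanol to O3, present at all three points.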